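Let us put the step on the board, `CO[C:5](=O)[CH-:1]S(C)(=O)=O.CO/[CH:7]=[CH:8]/C#N>>CO[C:5](=O)[C@H:1](S(C)(=O)=O)[C@H:7](OC)[CH:8]=C=[N-]`, and start from the bonds: C1-C7 forms, and that is the one new bond between the two partners. No pair of atoms loses its bond altogether in the drawing. C7-C8, drawn double on the left, drops to a single bond on the right. The step drawn here, read from left to right, is a conjugate addition to an unsaturated nitrile.

Now we read the two structures slowly. On the left, C1 carries the formal negative charge and one hydrogen, and it stands between two groups: the ester group, joined through C5, and the methylsulfonyl group. In the other partner, C7 bears the methoxy group and one hydrogen, and C8 bears the cyano group and one hydrogen. On the right, C1 has four single bonds and no formal charge. C7 holds C1, the methoxy oxygen, C8 and its hydrogen. C8 is double-bonded to the former cyano carbon, and that carbon is double-bonded to a nitrogen, which carries the formal negative charge. So the charge drawn on C1 on the left stands on the nitrogen on the right.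

Three things stay open in these drawings: where the transition state lies on the way, how high it stands, and how far C1-C7 has come there. The path has a single stage. We follow C1 and C7 along that path.

For the numbers, unless the sentence names something else, read every energy as electronic energy at B3LYP-D3(BJ)/ma-def2-SVP (with p functions on hydrogen) in a conductor-like polarizable continuum model of dimethyl sulfoxide and every barrier as measured from the complex of the two partners; the geometries were optimised in that medium too. When we speak of bonds, the bond orders are of Wiberg's kind, in the IAO basis.

Take the pair C1 and C7, the atoms of the new bond: at 23% of the stretch of the path in which the bonds change, the electronic energy at B3LYP-D3(BJ)/ma-def2-SVP (with p functions on hydrogen) in a conductor-like polarizable continuum model of dimethyl sulfoxide is 9.1 kcal/mol above the complex of the two partners, with C1-C7 at 2.41 Å (bond order 0.15).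

Where does the transition state lie? 54% of the stretch of the path in which the bonds change lies before the transition state.

How high does it stand? The calculation gives a 14.8 kcal/mol barrier at B3LYP-D3(BJ)/ma-def2-SVP (with p functions on hydrogen) in a conductor-like polarizable continuum model of dimethyl sulfoxide, in electronic energy, above the complex of the two partners, and beside it a 15.6 kcal/mol barrier at ωB97M-V/def2-TZVP//B3LYP-D3(BJ)/ma-def2-SVP (with p functions on hydrogen) in a conductor-like polarizable continuum model of dimethyl sulfoxide, in electronic energy, above the complex of the two partners.

The atoms to hold in mind at the saddle point are C1 and C7. How far has the new bond come at the transition state? At the transition state the forming bond stands at 58% of its change in bond order; under 40% counts as early and over 60% as late, so it is central; the per cent of the stretch measures something else, the place on the way.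

Beyond the transition state we look at C1 and C7 once more: at 99% of the stretch of the path in which the bonds change, the electronic energy at B3LYP-D3(BJ)/ma-def2-SVP (with p functions on hydrogen) in a conductor-like polarizable continuum model of dimethyl sulfoxide is 9.9 kcal/mol above the complex of the two partners, with C1-C7 at 1.60 Å (bond order 0.89). For the step as a whole we arrive at an 8.5 kcal/mol reaction energy at B3LYP-D3(BJ)/ma-def2-SVP (with p functions on hydrogen) in a conductor-like polarizable continuum model of dimethyl sulfoxide, in electronic energy, between the minima at the two ends of the path.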